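What can be read off the drawing before any number is asked for? The reactant `CCC[C@H:2]([CH3:7])[O:8][C:3](SC)=[S:1]` has a secondary carbon, C2, that bears a propyl chain, the methyl carbon C7 and the oxygen O8. O8 is joined to C3, and C3 carries a methylthio group and the doubly bonded sulfur S1. H7 is a hydrogen of the methyl group at C7. The products are the terminal alkene `[CH2:7]=[CH:2]CCC` and `CS[C:3](=[O:8])[SH:1]`. To get there, H7-S1 forms, while H7-C7 breaks and C2-O8 breaks. C7-C2 rises to a double bond, O8-C3 rises to a double bond, and C3-S1 drops to a single bond. At the transition state the reacting atoms form a ring of six atoms.

What would somebody say who had only these structures? The forecaster reasoned that all the changes pass through a single cyclic transition state with no intermediate, so the path should run in one stage. It reasoned that the hydrogen sits on an unactivated methyl group, so its transfer to sulfur should not be especially easy. The forecaster thought that the secondary carbon could carry partial positive charge, so the bond from C2 to oxygen would stretch ahead of the hydrogen transfer. The forecaster judged that the oxygen side would be advanced while the hydrogen would still be closer to carbon, and it concluded that the transition state should be central. For the height, the forecaster argued that such eliminations should need elevated temperature, and it expected a barrier to suit.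

Two conventions have to be fixed before anything is weighed. On energies, what follows is electronic energy at B3LYP-D3(BJ)/def2-SVP in the gas phase wherever nothing else is named, with each barrier counted from the minimum at the reactant end of the path. On the bonds, bond orders are Wiberg bond orders in the IAO basis and charges are IAO charges.

Where do the three bonds that form or break stand at the start of the stretch? Looking at the gap between H7 and S1 and at the bond from C2 to oxygen, 1% into the stretch of the path in which the bonds change, the electronic energy at B3LYP-D3(BJ)/def2-SVP in the gas phase stands at 16.0 kcal/mol above the minimum at the reactant end of the path; H7-S1 is 2.28 Å long (bond order 0.05), H7-C7 is 1.10 Å long (0.90), C2-O8 is 1.56 Å long (0.81).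

The next thing to know is where the top of the path lies, and what the same three bonds look like there. As to its place, the transition state comes at 59% of the stretch of the path in which the bonds change. At that point, 59% into the stretch of the path in which the bonds change, the electronic energy at B3LYP-D3(BJ)/def2-SVP in the gas phase stands at 30.9 kcal/mol above the minimum at the reactant end of the path; H7-S1 is 1.86 Å long (bond order 0.29), H7-C7 is 1.22 Å long (0.62), C2-O8 is 2.14 Å long (0.26).

Do the bonds change as one group or in sequence? For the oxygen side, C2-O8 is half changed at 44% of the stretch of the path in which the bonds change. For the new bond to sulfur, H7-S1 is half changed at 68% of that stretch. On the sequence: the blind forecast that C2-O8 would change before H7-S1 along the path holds: along the path C2-O8 changes before H7-S1. Along the path H7-C7 and H7-S1 change together.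

Is there any pause along the way? The blind forecast that the path would run in one stage holds: along the path the bonds change in one stage. As for the position of the saddle point, the forecast that the transition state would be central holds: judged by how far the bond changes have come, the transition state is central.

How high is the climb? The path's own level yields a barrier of 30.9 kcal/mol in electronic energy above the minimum at the reactant end of the path at B3LYP-D3(BJ)/def2-SVP in the gas phase. A second level on the same geometries returns a barrier of 36.9 kcal/mol in electronic energy above the minimum at the reactant end of the path at ωB97M-V/def2-TZVP//B3LYP-D3(BJ)/def2-SVP in the gas phase. Concerning the height, the blind forecast of 36.0 kcal/mol for the barrier in electronic energy above the minimum at the reactant end of the path at B3LYP-D3(BJ)/def2-SVP in the gas phase came out 5.1 kcal/mol too high.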